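What the forecaster could see was the drawing of one step, the bonds that change in it, the level and the medium. It saw no number of the calculation: no energy, no length, no bond order.

The step as drawn is `C[B:6](c1cc(F)cc(F)c1)[CH2:9][C:5]#[N:4]>>C[B:6](c1cc(F)cc(F)c1)[N:4]=[C:5]=[CH2:9]`. On the left, B6 carries a methyl group, a phenyl ring with two fluorine atoms, and the methylene carbon C9. C9 is joined to the cyano carbon C5, and C5 is tied to the nitrogen N4 by a triple bond. On the right, B6 stands on N4, and the chain N4, C5, C9 is drawn with two double bonds. So B6-N4 forms and B6-C9 breaks, while C9-C5 rises to a double bond. As drawn, from left to right, this step is a 1,3 shift of boron from carbon to nitrogen in alpha-boryl nitriles.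

What should such a shift cost? The forecaster pictured one cyclic arrangement with B6 partly bonded to both C9 and N4. The forecaster reasoned that the difficulty should lie in bending the linear cyano group and in how well the empty orbital on boron could take up the nitrogen lone pair. The forecaster argued that the two fluorine atoms would make B6 more electrophilic, and that this should lower the barrier. The forecaster judged that the methyl group would hardly get in the way. From these points the forecaster guessed one figure for the barrier.

How far should the bonds have moved at the saddle point? The forecaster expected B6-C9 to be clearly stretched there. It expected B6-N4 to stay considerably longer than a normal boron-nitrogen single bond. The forecaster reasoned that going from the nitrile to the product should bring no strong gain in energy. It concluded that the transition state should sit roughly midway along the path.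

Now to the calculation, and to the height of the climb. The level is ωB97M-V/def2-TZVP//B3LYP-D3(BJ)/def2-SVP in the gas phase, the energies are given in free energy (low modes after Grimme, 1 M) and a barrier is counted from the reactant at its lowest located minimum, unless something else is named. For this shift the calculation gives a barrier of 27.3 kcal/mol in free energy (low modes after Grimme, 1 M) above the reactant at its lowest located minimum at ωB97M-V/def2-TZVP//B3LYP-D3(BJ)/def2-SVP in the gas phase. The blind forecast of 23.0 kcal/mol for the barrier in free energy (low modes after Grimme, 1 M) above the reactant at its lowest located minimum at ωB97M-V/def2-TZVP//B3LYP-D3(BJ)/def2-SVP in the gas phase came out 4.3 kcal/mol too low.

What separates the two ends of the step? The computed value is a reaction energy of -0.1 kcal/mol in free energy (low modes after Grimme, 1 M) between the reactant and the product, each at its lowest located minimum at ωB97M-V/def2-TZVP//B3LYP-D3(BJ)/def2-SVP in the gas phase.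

How many stages does the path have? The path has a single stage.

What do the two bonds at boron look like on the way? Take the bond that boron gives up. The optimised structures have B6-C9 measuring 1.61 Å at the reactant end of the path and B6-C9 measuring 2.07 Å at the transition state. The forecast of 2.05 Å for B6-C9 came out 0.02 Å too short, which counts as a hit.

The nitrogen side comes next. Its structures show B6-N4 measuring 1.40 Å at the product end of the path and B6-N4 measuring 1.70 Å at the transition state. The forecast of 1.95 Å for B6-N4 came out 0.25 Å too long.

What do the atoms carry along the way? Charges are IAO charges and bond orders are Wiberg bond orders in the IAO basis, at B3LYP-D3(BJ)/def2-SVP. The path has B6 with a charge of 0.33 e at the reactant end of the path and B6 with a charge of 0.32 e at the transition state. At the nitrogen it has N4 with a charge of -0.25 e at the reactant end of the path and N4 with a charge of -0.25 e at the transition state. At the methylene carbon it has C9 with a charge of -0.41 e at the reactant end of the path and C9 with a charge of -0.36 e at the transition state.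

What do the bond orders say at the saddle point? Around boron the calculation finds a B6-N4 bond order of 0.60 and a B6-C9 bond order of 0.44. Along the chain stand a C9-C5 bond order of 1.39 and a C5-N4 bond order of 2.20.

The last question is where the transition state lies on the path. B6-N4 has made 47% of its change in bond order, and B6-C9 has made 61% of its change in bond order. The two forming and breaking bonds have made 54% of their change in bond order on average, with a synchronicity of 0.87 at the transition state. The blind forecast that the transition state would be central holds: the transition state is central.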